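`C[Si](C)(C)/[CH:4]=[CH:6]/[CH:7]=[CH2:8].N#C[C:2]#[CH:3]>>C[Si](C)(C)[C@@H:4]1[CH:6]=[CH:7][CH2:8][CH:3]=[C:2]1C#N`

`c1csc(/[CH:4]=[CH:6]/[CH:7]=[CH2:8])c1.N#C[C:2]#[CH:3]>>N#C[C:2]1=[CH:3][CH2:8][CH:7]=[CH:6][C@H:4]1c1cccs1`

One class holds both reactions shown: taken from left to right as drawn, either one is a Diels-Alder reaction with an alkyne as the dienophile.

Both the trimethylsilyl member and the 2-thienyl member start from the same alkyne, with its cyano group on C2 and a hydrogen on C3, and both have the same four-carbon chain C4, C6, C7, C8. On the left-hand side of each reaction stand two separate molecules: that alkyne and a diene with double bonds C4-C6 and C8-C7, carrying one group on its end carbon C4, with C8 as the methylene end. On the right-hand side stands one molecule, a six-membered ring of C4, C6, C7, C8, C3 and C2. The right-hand side has two bonds that the left-hand side lacks: C8-C3 forms and C4-C2 forms, and these close the ring. No bond between two atoms is gone outright. C4-C6 drops to a single bond, C8-C7 drops to a single bond, C7-C6 rises to a double bond, and C3-C2, a triple bond on the left, is a double bond in the ring.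

The one group that changes stands on C4: a trimethylsilyl group, bound through silicon, in the trimethylsilyl member, and a 2-thienyl ring, bound through the ring carbon next to sulfur, in the 2-thienyl member. On the left-hand side it sits directly on C4, the diene end where a new bond forms. On the right-hand side it sits on that same atom, now a ring carbon bonded to C2 and C6 and carrying one hydrogen.

Lower means more negative or less positive, and a lower member is named only where the two differ by more than 1.0 kcal/mol; a reaction energy is, for both members, the difference between the separate, relaxed molecules of the two sides, left-hand side subtracted from right-hand side; neither the kind of energy nor the medium changes: each number is an electronic reaction energy in the gas phase; at neither level is a structure relaxed again: reactants and products stand as optimised at B3LYP-D3(BJ)/def2-SVP.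

The reaction energies at B3LYP-D3(BJ)/def2-SVP are -69.5 kcal/mol (the trimethylsilyl member) and -60.8 kcal/mol (the 2-thienyl member): the trimethylsilyl member is lower in reaction energy by 8.7 kcal/mol.

At B3LYP-D3(BJ)/def2-TZVP, -62.6 kcal/mol is computed as the reaction energy of the trimethylsilyl member, -54.5 kcal/mol as that of the 2-thienyl member: the trimethylsilyl member is lower in reaction energy by 8.1 kcal/mol.

The 2-thienyl member's reaction energy less the trimethylsilyl member's equals the energy of an exchange on paper, in which the 2-thienyl member's reaction runs forwards and the trimethylsilyl member's backwards.

From B3LYP-D3(BJ)/def2-SVP to B3LYP-D3(BJ)/def2-TZVP, +6.9 kcal/mol is the shift of the trimethylsilyl member's reaction energy and +6.3 kcal/mol that of the 2-thienyl member's; with its sign, the difference is +8.7 kcal/mol before and +8.1 kcal/mol after the change, 0.6 kcal/mol apart.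

For 112 counted pairs from 157 reactions of the class, this change of level shifts a reaction energy by 5.9 kcal/mol and the difference within a pair by 0.3 kcal/mol, median sizes; in eight pairs out of ten the difference changes by at most 0.6 kcal/mol; a lower member is named at B3LYP-D3(BJ)/def2-SVP in 92 pairs; at B3LYP-D3(BJ)/def2-TZVP that member stays lower in 88, gives way in none, and the call is too close in 4; the pairs counted for the class include this pair.

In the case of one more pair from this class, the difference at B3LYP-D3(BJ)/def2-SVP serves as the estimate at B3LYP-D3(BJ)/def2-TZVP, to within 0.6 kcal/mol eight times out of ten; in 88 of the 92 ranked pairs the lower member stays the same; a difference changes by 0.3 kcal/mol in the median, a reaction energy on its own shifts by 5.9 kcal/mol: at least twice as much; the counts compare one setting with the other and give no verdict on either level.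

Held against that rule, this pair's difference changes by 0.6 kcal/mol, within the rule's 0.6 kcal/mol; and the trimethylsilyl member keeps the lower reaction energy from B3LYP-D3(BJ)/def2-SVP to B3LYP-D3(BJ)/def2-TZVP.

How often such an estimate holds was counted on some computed cases of the class; for further cases it may hold less often.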